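I begin at the reactant end of the path, where every bond is as drawn on the left. The reaction as drawn is `C[C:8](=[C:2](C)C)/[C:9](O)=[CH:4]/O>>C[C:8]1=[C:9](O)[CH:4](O)[C:2]1(C)C`.

I read the left side. C2 carries two methyl groups and is double-bonded to C8. C8 carries one methyl group and is joined by a single bond to C9. C9 carries a hydroxyl group and is double-bonded to C4. C4 carries the other hydroxyl group and one hydrogen. So the chain runs C2, C8, C9, C4: two double bonds separated by one single bond. That makes a diene, with C2 and C4 as its two ends.

Now the right side. C2 and C4 are bonded to each other, so a ring closes. The ring holds four carbons: C2, C8, C9 and C4. I write down the changes. C2-C4 forms. C9-C4 drops to a single bond. C8-C2 drops to a single bond. C9-C8 rises to a double bond. One bond forms and nothing breaks. Every substituent stays on its carbon. C2 now has four single bonds, and so does C4. The one double bond left in the ring joins C8 and C9.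

That settles the bookkeeping. What stays open is where the saddle point lies on the path, what its height is, and how the bond changes run. I fix the terms now. What follows is electronic energy at B3LYP-D3(BJ)/def2-SVP in the gas phase wherever nothing else is named, with each barrier counted from the minimum at the reactant end of the path. Also, the bond orders are of Wiberg's kind, in the IAO basis.

I start walking the path and look at C2 and C4: at 25% of the stretch of the path in which the bonds change the electronic energy at B3LYP-D3(BJ)/def2-SVP in the gas phase is 20.9 kcal/mol above the minimum at the reactant end of the path, with C2-C4 at 2.61 Å (bond order 0.14).

Where does the transition state lie? The transition state lies at 60% of the stretch of the path in which the bonds change. And how does that place read by the bond changes? Judged by how far the bond changes have come, the transition state is central.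

How high is the saddle point? In the calculation it comes with a barrier of 32.5 kcal/mol in electronic energy above the minimum at the reactant end of the path at B3LYP-D3(BJ)/def2-SVP in the gas phase. Right beside that comes a barrier of 34.0 kcal/mol in electronic energy above the minimum at the reactant end of the path at ωB97M-V/def2-TZVP//B3LYP-D3(BJ)/def2-SVP in the gas phase.

In how many stages do the bonds change? Along the path the bonds change in one stage.

At what point does the new bond reach the middle of its change? C2-C4 reaches half of its change at 62% of the stretch of the path in which the bonds change.

I keep walking and go back to C2 and C4: at 99% of the stretch of the path in which the bonds change the electronic energy at B3LYP-D3(BJ)/def2-SVP in the gas phase is 14.1 kcal/mol above the minimum at the reactant end of the path, with C2-C4 at 1.68 Å (bond order 0.87).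

At 99% of that stretch the path is not yet at its end: the energy there lies 10.6 kcal/mol above the minimum at the product end of the path. The calculation gives a reaction energy of 3.5 kcal/mol in electronic energy between the minima at the two ends of the path at B3LYP-D3(BJ)/def2-SVP in the gas phase.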